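`C[CH:2]=[N+:4]=[N-:8].C[C:3]#[C:5]C(F)(F)F>>C[C@@H:2]1[N:4]=[N:8][C:3](C)=[C:5]1C(F)(F)F`

`C[CH:2]=[N+:4]=[N-:8].C[C:3]#[C:5]CO>>C[C@@H:2]1[N:4]=[N:8][C:3](C)=[C:5]1CO`

The two reactions drawn here belong to one class: read from left to right, each is a 1,3-dipolar cycloaddition of a diazo compound to an alkyne.

Both the trifluoromethyl member and the hydroxymethyl member start from one diazo compound, diazoethane: a chain of C2, N4 and N8, with a methyl group and a hydrogen on C2, a formal plus charge on N4 and a formal minus charge on N8. The other partner in each is an alkyne with a methyl group on C3 and its triple bond between C3 and C5. In both reactions, two bonds form, C2-C5 and N8-C3, joining the ends of the diazo chain to the two alkyne carbons. Nothing leaves, and no bond is drawn as breaking. C2-N4 drops to a single bond, and C5-C3 drops to a double bond. The one difference is the group on C5. In the trifluoromethyl member, C5 carries a carbon with three fluorines; in the hydroxymethyl member, it carries a methylene bearing a hydroxyl. Either way, the group sits directly on an atom that gains a new bond. Each product is a five-membered ring of C2, N4, N8, C3 and C5, with double bonds between N4 and N8 and between C3 and C5. C2 is the ring's one saturated carbon, a stereocentre that keeps its methyl group and hydrogen.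

Either member's barrier starts from the separated molecules; at 1.0 kcal/mol or less a gap counts as too close to call; one set of geometries, from B3LYP-D3(BJ)/def2-SVP, serves both kinds of energy, and the harmonic frequencies come from there too; every barrier below is computed at B3LYP-D3(BJ)/def2-SVP in the gas phase; a free energy here means 298.15 K and an ideal gas at 1 atm for every molecule; two freely moving molecules have become one body at the saddle point, which trades translation and rotation for vibration, and the free energy counts this trade where the electronic energy does not.

The barriers in electronic energy are 6.1 kcal/mol for the trifluoromethyl member and 12.3 kcal/mol for the hydroxymethyl member, a gap of 6.2 kcal/mol with the trifluoromethyl member as the lower.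

In free energy one finds a barrier of 19.7 kcal/mol for the trifluoromethyl member and of 27.1 kcal/mol for the hydroxymethyl member; between the two lies a gap of 7.4 kcal/mol, the trifluoromethyl member being the lower.

The trifluoromethyl member's barrier moves by +13.6 kcal/mol from electronic energy to free energy, the hydroxymethyl member's by +14.8 kcal/mol; the hydroxymethyl member's barrier less the trifluoromethyl member's makes a gap of +6.2 kcal/mol before the change and of +7.4 kcal/mol after, a move of 1.2 kcal/mol.

Among 407 counted pairs that 380 reactions of the class form, by size, the median move is 12.9 kcal/mol for a barrier and 0.6 kcal/mol for a gap, and eight gaps of ten move by 1.1 kcal/mol or less; the order that is called in electronic energy, in 282 pairs, stands in free energy in 237, is turned round in 1 and is too close to call in 44; this pair is one of those counted.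

Should a further pair of this class come up, what the gap is in electronic energy serves as the estimate in free energy, and eight of ten stay within 1.1 kcal/mol of that; a barrier by itself moves by 12.9 kcal/mol in the median, at least twice as far as a gap (0.6 kcal/mol); what is counted is what the change of the kind of energy does to a pair's gap, not the error of the harmonic treatment.

With 1.2 kcal/mol, the move of this pair's gap lies beyond the allowance of 1.1 kcal/mol; the order of the two holds, with the trifluoromethyl member the lower in electronic energy as in free energy.

How often such an estimate holds was counted on some computed cases of the class; for further cases it may hold less often.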